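`C[C@@H:3]1[CH:5]=[C:6](C2CC2)[CH2:4][C:2](=O)[O:8]1`

The bonds to break here are C4-C2 and C3-O8, both in the ring on the left of `C[C@@H:3]1[CH:5]=[C:6](C2CC2)[CH2:4][C:2](=O)[O:8]1>>C/[CH:3]=[CH:5]\[C:6](C1CC1)=[CH2:4].O=[C:2]=[O:8]`. As drawn, from left to right, this step is a retro-hetero-Diels-Alder loss of carbon dioxide from a 3,6-dihydro-2-pyranone to a diene. On the left is one molecule, a six-membered ring with the ester group built into it. On the right are two: the open-chain diene `[CH2:4]=[C:6](/[CH:5]=[CH:3]\C)C1CC1` and carbon dioxide `O=[C:2]=[O:8]`. C2 is the carbonyl carbon of the ester and O8 its ring oxygen. C3-O8 joins that oxygen to the carbon bearing the methyl group, and C4-C2 joins the carbonyl carbon to the methylene carbon C4. With both broken, C2 and O8 belong to carbon dioxide, and O8-C2 rises to a double bond. The other four ring carbons make up the diene: C5-C3 rises to a double bond, C4-C6 rises to a double bond, and C6-C5 drops to a single bond. No new bond joins atoms that were apart on the left. C3 is the stereocentre of the reactant; on the right that stereocentre is gone, and the C5-C3 double bond is drawn cis, with the methyl group and C6 on the same side. C4 is a ring member on the left and the terminal methylene of the diene on the right. C6 carries the cyclopropyl group on both sides. A reaction energy here is the product side's energy less the reactant side's, taken between the separate, relaxed molecules of the two sides; the geometries, the harmonic frequencies and the energies all come from one level, B3LYP-D3(BJ)/def2-SVP in the gas phase; the class is one in which one molecule becomes two; free energies are for ideal gases at 298.15 K, each species at 1 atm. This step's reaction energy is 8.0 kcal/mol in electronic energy and -6.9 kcal/mol in free energy: a correction of -14.9 kcal/mol. -12.6 kcal/mol is the entropy term by itself: splitting one molecule into two trades vibration for translation and rotation; the remaining -2.3 kcal/mol of the correction comes from zero-point energy and thermal enthalpy. Across all classes, over 8,144 computed steps in which one molecule becomes two (none larger than 24 non-hydrogen atoms), -15.1 kcal/mol is the median correction, and from -17.1 kcal/mol to -13.3 kcal/mol lie four in five; so a step of no known class is estimated by its electronic reaction energy less 15.1 kcal/mol, with 2.0 kcal/mol as the margin. The margin is too narrow for some kinds of splitting, though, which take off about 18 kcal/mol. For the 492 steps counted in this class alone the correction has a median of -14.5 kcal/mol and spans -15.2 kcal/mol to -13.7 kcal/mol in four cases of five; this step's own correction lies inside that range. The reaction energy in free energy of a further step of this class is estimated by its electronic reaction energy less 14.5 kcal/mol, the margin being 0.8 kcal/mol (how far that range reaches from its median); what the margin covers is the correction's spread, not the error of a reaction energy. This step by the coarser rule: -7.1 kcal/mol, against -6.9 kcal/mol from the calculation, a gap of 0.2 kcal/mol, inside that rule's margin of 2.0 kcal/mol. The class's rule on this step: 8.0 kcal/mol less 14.5 kcal/mol gives -6.5 kcal/mol, 0.4 kcal/mol from the computed -6.9 kcal/mol, inside the class's margin of 0.8 kcal/mol; the nearer estimate is the coarser one.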